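`C[Se@@:8](=[O:1])[C:4](C)(C)[CH2:5]CC(=O)C(F)(F)F>>C[Se:8][OH:1].C[C:4](C)=[CH:5]CC(=O)C(F)(F)F`

`C[Se@:8](=[O:1])[C:4](C)(C)[CH2:5]CC1CC1>>C[Se:8][OH:1].C[C:4](C)=[CH:5]CC1CC1`

One class holds both reactions shown: taken from left to right as drawn, either one is a selenoxide syn elimination.

The single change between the two structures: the trifluoroacetyl member has a trifluoroacetyl group at the end of its chain, a carbonyl carbon bearing a trifluoromethyl group, and the cyclopropyl member has a cyclopropyl group there, a ring of three carbons. Left-hand side, in both members: one molecule, a selenoxide. Se8 bears a methyl group, a double bond to O1 and a single bond to C4; C4 bears two methyl groups and C5; C5 bears H5 and the chain with the changed group. Right-hand side, in both members: two molecules. One is small: a methyl group on Se8, then O1, then H5. The other is an alkene that keeps the carbon chain. New on the right-hand side is the bond H5-O1, C5-C4 rises to a double bond, and Se8-O1 drops to a single bond. H5-C5 breaks, and C4-Se8 breaks. On each side the changed group sits further off from the atoms whose bonds change: one methylene carbon stands between it and C5, in the selenoxide on the left and in the alkene on the right.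

One definition serves both members: right-hand side less left-hand side, taken between the separate, relaxed molecules of the two sides; the same structures, those optimised at B3LYP-D3(BJ)/def2-SVP, are used at both levels; which member has the lower, that is the more negative, reaction energy is said only for differences above 1.0 kcal/mol; neither the kind of energy nor the medium changes: each number is an electronic reaction energy in the gas phase.

The reaction energies at M06-2X/def2-TZVP are 1.0 kcal/mol (the trifluoroacetyl member) and -0.1 kcal/mol (the cyclopropyl member): a difference of 1.1 kcal/mol, and the cyclopropyl member lies lower.

At ωB97M-V/def2-TZVP the trifluoroacetyl member shows a reaction energy of 2.2 kcal/mol, the cyclopropyl member one of 0.4 kcal/mol, so that the cyclopropyl member lies 1.8 kcal/mol lower.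

On paper, the cyclopropyl member's reaction forwards and the trifluoroacetyl member's backwards add up to an exchange, whose energy is the cyclopropyl member's reaction energy less the trifluoroacetyl member's.

As the level changes, the trifluoroacetyl member's reaction energy shifts by +1.2 kcal/mol, the cyclopropyl member's by +0.5 kcal/mol; the difference reads -1.1 kcal/mol at M06-2X/def2-TZVP and -1.8 kcal/mol at ωB97M-V/def2-TZVP and so changes by 0.7 kcal/mol.

In this class, where 75 pairs of 78 reactions are counted, one reaction energy shifts by 0.9 kcal/mol and a pair's difference by 0.3 kcal/mol (median sizes); in eight pairs out of ten the difference changes by 0.5 kcal/mol at most; a lower member can be named at M06-2X/def2-TZVP in 48 pairs: at ωB97M-V/def2-TZVP the same member is lower in 41, the other in none, and the call is too close in 7; this pair is one of the pairs counted for the class.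

For one more pair from the class, estimate the difference at ωB97M-V/def2-TZVP by the one at M06-2X/def2-TZVP; eight times out of ten the two lie within 0.5 kcal/mol; of the 48 ranked pairs the ranking survives in 41; one reaction energy alone shifts by 0.9 kcal/mol in the median, at least double the 0.3 kcal/mol of a difference; the counts compare one setting with the other and give no verdict on either level.

Held against that rule, this pair's difference changes by 0.7 kcal/mol, outside the rule's 0.5 kcal/mol; and the cyclopropyl member keeps the lower reaction energy from M06-2X/def2-TZVP to ωB97M-V/def2-TZVP.

How often such an estimate holds was counted on some computed cases of the class; for further cases it may hold less often.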